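Read as drawn, the reactant `O=[S:8]1(=O)[CH2:1][CH:4]=[C:6](C2CCC2)[CH2:7]1` is a five-membered ring of four carbons and one sulfur, and each of these five ring atoms is a reacting atom. S8 carries two doubly bonded oxygens and stands between two methylene carbons, C1 and C7. C1 is joined to C4, which carries one hydrogen and forms one end of the ring's carbon-carbon double bond. C6 forms the other end of that double bond, carries a cyclobutyl group, a ring of four carbons, and is joined to C7. The two methylene carbons therefore have different neighbours: C1 stands next to C4 with its hydrogen, and C7 stands next to C6 with its cyclobutyl group. The reaction as drawn is `O=[S:8]1(=O)[CH2:1][CH:4]=[C:6](C2CCC2)[CH2:7]1>>O=[S:8]=O.C1CC([C:6]([CH:4]=[CH2:1])=[CH2:7])C1`. The step drawn here, read from left to right, is a cheletropic loss of sulfur dioxide from a 3-sulfolene to a diene. Two bonds break, C1-S8 and C7-S8, and these are the two bonds that hold S8 in the ring. The sulfur departs with its two oxygens as the separate molecule `O=S=O`, and the five-membered ring is gone. In the same step, C1-C4 rises to a double bond, C6-C7 rises to a double bond, and C4-C6 drops to a single bond. The organic product `[CH2:1]=[CH:4][C:6](=[CH2:7])C1CCC1` is an open chain of four carbons with methylene ends at C1 and C7 and double bonds at both ends, and C6 still carries the cyclobutyl group. All five bonds that change lie within the five-membered ring of the reactant, and the four-membered ring on C6 stays as drawn. Gas phase, electronic energies, barriers from the reactant at its lowest located minimum; the geometries come from B3LYP-D3(BJ)/def2-SVP. 21.7 kcal/mol at B3LYP/def2-SVP, 20.1 kcal/mol at B3LYP-D3(BJ)/def2-SVP: this step's barrier moves by -1.6 kcal/mol between the two. The class's own record, 477 steps computed alike: a median move of 0.0 kcal/mol, eight of ten from -1.0 kcal/mol to +1.1 kcal/mol: this step lies under the lower end of that span. Between B3LYP/def2-SVP and B3LYP-D3(BJ)/def2-SVP the class's median move is small, 0.0 kcal/mol: on a next step of this class computed alike it is the allowance that counts: 1.1 kcal/mol around the barrier at B3LYP/def2-SVP with the median added, as in eight of ten or more of these steps. On this step itself 21.7 kcal/mol with the median added gives 21.7 kcal/mol, 1.6 kcal/mol from the 20.1 kcal/mol at B3LYP-D3(BJ)/def2-SVP: outside that allowance. B3LYP-D3(BJ)/def2-SVP puts this step's barrier too low: on the same geometries ωB97M-V/def2-TZVP gives 35.8 kcal/mol.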